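Look at what sits on the reacting atoms in `C[C:3]1=[CH:2]C[CH:5]=[CH:4]1.CC(=O)OC[CH:7]=[O:9]>>CC(=O)OC[C@@H:7]1[C@H:5]2C[C@H:2]([C:3](C)=[CH:4]2)[O:9]1`. The diene is `C[C:3]1=[CH:2]C[CH:5]=[CH:4]1`, a five-membered ring with a methyl group on C3, and C3 stands next to C2, one end of the diene. The other end, C5, carries only a hydrogen. The aldehyde `CC(=O)OC[CH:7]=[O:9]` offers its carbon C7 and its oxygen O9 to those two ends. Two bonds form, C5-C7 and C2-O9, while C2-C3, C4-C5 and C7-O9 drop to single bonds and C3-C4 rises to a double bond.

The one change stands directly on C7, an atom that gains a bond. In the acetoxymethyl member, C7 carries a methylene bearing the ester oxygen. In the difluoromethyl member, `[O:9]=[CH:7]C(F)F`, C7 carries a carbon bearing two fluorines.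

The forecaster reasoned that the rate should depend chiefly on how low the empty orbital of the carbonyl lies. Two fluorines on the carbon next to C7 should pull strongly on the carbonyl and make C7 more electrophilic. The forecaster expected a milder pull from the acetoxymethyl group, spread over a longer chain. The forecaster expected the difluoromethyl member to have the lower barrier, and it guessed a figure for the gap.

Unless the sentence names something else, read every energy as electronic energy at ωB97M-V/def2-TZVP on geometries from B3LYP-D3(BJ)/def2-SVP in the gas phase and every barrier as measured from the separated molecules. The blind forecast that the difluoromethyl member would have the lower barrier holds: the barrier in electronic energy above the separated molecules at ωB97M-V/def2-TZVP//B3LYP-D3(BJ)/def2-SVP in the gas phase for the difluoromethyl member, 13.0 kcal/mol, is lower than that for the acetoxymethyl member, 18.2 kcal/mol. On the size of the gap, the blind forecast of 2.5 kcal/mol for the gap by which the difluoromethyl member would lie below the other, both barriers taken in electronic energy above the separated molecules at ωB97M-V/def2-TZVP//B3LYP-D3(BJ)/def2-SVP in the gas phase, came out 2.7 kcal/mol too small. Across the pair, the barrier in electronic energy above the separated molecules at ωB97M-V/def2-TZVP//B3LYP-D3(BJ)/def2-SVP in the gas phase of the acetoxymethyl member lies 5.2 kcal/mol above that of the difluoromethyl member.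

Now the transition states, beginning at C7, the carbon that carries the change. The optimised structures have lengths of 1.97 Å for C5-C7 and 2.11 Å for C2-O9 at the transition state of the acetoxymethyl member, and lengths of 1.96 Å for C5-C7 and 2.15 Å for C2-O9 at the transition state of the difluoromethyl member. Bond orders are Wiberg bond orders in the IAO basis, at B3LYP-D3(BJ)/def2-SVP. The two members are about the same in the C5-C7 distance, the share of its change in bond order that C5-C7 has made and the share of its change in bond order that C2-O9 has made, all at the transition state. At the oxygen end, C2-O9 at the transition state of the acetoxymethyl member, 2.11 Å, is shorter than that bond at the transition state of the difluoromethyl member, 2.15 Å. Within each member, at the transition state of the acetoxymethyl member, C2-O9 is less advanced than C5-C7, and at the transition state of the difluoromethyl member, C2-O9 is less advanced than C5-C7. Along the path, the transition state is central in both members.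

Each product keeps the methyl group on C3 and carries the varied group on C7, beside the ring oxygen O9. For the two ends of the step, the reaction energy in electronic energy between the separate, relaxed molecules of the two sides at ωB97M-V/def2-TZVP//B3LYP-D3(BJ)/def2-SVP in the gas phase for the acetoxymethyl member, -14.8 kcal/mol, is higher than that for the difluoromethyl member, -19.8 kcal/mol. The calculation that supplied the geometries has its own pair of barriers: the barrier in electronic energy above the separated molecules at B3LYP-D3(BJ)/def2-SVP in the gas phase for the difluoromethyl member, 8.7 kcal/mol, is lower than that for the acetoxymethyl member, 13.5 kcal/mol.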